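Look at this step with nothing but the drawing in front of you: `CC(C)/[CH:6]=[N+:1](/C)[CH2-:5].Cl[C:7]#[CH:9]>>CC(C)[C@@H:6]1[N:1](C)[CH2:5][CH:9]=[C:7]1Cl`.

As drawn, from left to right, this step is a 1,3-dipolar cycloaddition of an azomethine ylide to an alkyne.

Partner A is `[CH2-:5]/[N+:1](C)=[CH:6]\C(C)C`, which bears N1, C5 and C6, and partner B is `[CH:9]#[C:7]Cl`, which bears C7 and C9.

Read the drawing with me. N1 stands between C5, a methylene end, and C6, which carries the isopropyl group and one hydrogen. C5 bears the formal negative charge and N1 the formal positive one. On the other molecule, C7 carries the chlorine and C9 a hydrogen. Two bonds must form, C6-C7 and C5-C9, and they close a five-membered ring.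

What did the forecaster think on seeing these structures? The forecaster thought of partner A as an electron-rich dipole with a high-lying occupied orbital. The forecaster reasoned that charge would flow from partner A into partner B. The forecaster concluded that this flow should ease the barrier.

And the two new bonds? The forecaster expected them to form to different extents. The forecaster judged that C5-C9 should be the more advanced bond because C5 would carry most of the negative charge. The forecaster reasoned that the isopropyl group on C6 and the chlorine on C7 would hold C6-C7 back. You would then expect C6-C7 to be the longer distance at the transition state.

How should that transition state look? The forecaster thought the step strongly exothermic. The forecaster concluded that the transition state would resemble the reactants and come early.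

Now you can open the calculation. The level is ωB97M-V/def2-TZVP//B3LYP-D3(BJ)/def2-SVP in the gas phase, the energies are given in electronic energy and a barrier is counted from the separated molecules, unless something else is named. Over the whole step it gives a reaction energy of -94.6 kcal/mol in electronic energy between the separate, relaxed molecules of the two sides at ωB97M-V/def2-TZVP//B3LYP-D3(BJ)/def2-SVP in the gas phase.

How high is the climb on the way there? Starting at the complex, you meet a barrier that comes to 4.5 kcal/mol in electronic energy above the complex of the two partners at ωB97M-V/def2-TZVP//B3LYP-D3(BJ)/def2-SVP in the gas phase. The second figure for this same saddle point is a barrier that comes to -0.2 kcal/mol in electronic energy above the separated molecules at ωB97M-V/def2-TZVP//B3LYP-D3(BJ)/def2-SVP in the gas phase. The blind forecast of 9.0 kcal/mol for the barrier in electronic energy above the separated molecules at ωB97M-V/def2-TZVP//B3LYP-D3(BJ)/def2-SVP in the gas phase was 9.2 kcal/mol too high. The minus sign means that the saddle point lies below the separated molecules, which first bind to a complex 4.7 kcal/mol below them.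

What kind of point is this? The saddle point carries a single imaginary frequency of 247i cm-1, and the path has a single stage.

Next, the geometry, one new bond at a time. The optimised structure has C6-C7 measuring 2.56 Å at the transition state. The forecast of 2.45 Å for C6-C7 was 0.11 Å too short, which counts as a hit. Then the methylene end: here you find C5-C9 measuring 2.66 Å. The forecast of 2.15 Å for C5-C9 was 0.51 Å too short. The forecast that C5-C9 would be more advanced and C6-C7 longer does not hold: C5-C9 is the longer of the two. For scale, take C6-C7 measuring 1.52 Å at the product end of the path and C5-C9 measuring 1.50 Å.

What does the saddle point cost the two partners themselves? The electronic distortion energy of partner A at B3LYP-D3(BJ)/def2-SVP in the gas phase, 3.5 kcal/mol, is smaller than that of partner B, 7.1 kcal/mol. Against that stands an electronic interaction energy of -13.9 kcal/mol between the two distorted partners at the transition state at B3LYP-D3(BJ)/def2-SVP in the gas phase.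

How far have the bonds come? By bond order is meant the Wiberg bond order in the IAO basis, by charge the IAO charge, at B3LYP-D3(BJ)/def2-SVP. In the calculation you read a bond order of 0.17 for C6-C7 at the transition state and a bond order of 0.17 for C5-C9. On average the two forming bonds stand at 15% of their change in bond order. The blind forecast that the transition state would be early holds: this is an early transition state.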